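`CC[n:9]1[n:4][cH:6][n:2][n:1]1`

The question asks which bonds change in this step, what barrier it carries, and where that barrier stands within its class. An ethyl group sits on the ring nitrogen N9 and a single hydrogen on C6, the one ring carbon, in the step `CC[n:9]1[n:4][cH:6][n:2][n:1]1>>CC[N-:9][N+:4]#[CH:6].[N:2]#[N:1]`. As drawn, from left to right, this step is a loss of dinitrogen from a 2-substituted tetrazole to a nitrile imine. The reactant `CC[n:9]1[n:4][cH:6][n:2][n:1]1` is a five-membered ring of four nitrogens and one carbon. In it N9 is bonded to N1 and N4, C6 lies between N4 and N2, and N1 is bonded to N2. Two ring bonds break, C6-N2 and N9-N1, and the ring opens into two fragments. The fragment holding N1 and N2 leaves as `[N:2]#[N:1]`, in which N1-N2 is a triple bond. The other fragment is the open chain `[CH:6]#[N+:4][N-:9]CC`, in which C6-N4 is a triple bond. In that chain N4 carries a formal positive charge and N9 a formal negative charge. A solvent model enters by single points alone, on the geometries optimised in the gas phase; a barrier is counted from the reactant at its lowest located minimum; the level is B3LYP-D3(BJ)/def2-SVP throughout, and the kind of energy is electronic. This step's barrier is 46.1 kcal/mol in the gas phase and 47.9 kcal/mol in a conductor-like polarizable continuum model of toluene: a change of +1.8 kcal/mol. Taking the 274 counted steps of the class together, the median shift of the barrier is +1.7 kcal/mol; eight of ten lie between +0.6 kcal/mol and +2.0 kcal/mol; this step, itself counted, lies within that span. Turning to a further step of this class, the barrier in the conductor-like model of toluene is estimated as the one in the gas phase plus 1.7 kcal/mol; the margin on that is 1.1 kcal/mol (so far does the span reach from its median); the margin tells how well the one medium's barrier can stand in for the other's, nothing on the continuum model's accuracy; the margin of this class is larger than half of its median shift (1.1 kcal/mol against 1.7 kcal/mol): in eight of ten counted steps the barrier shifts the same way, by +0.6 kcal/mol at one end and +2.0 kcal/mol at the other. For the step at hand, 46.1 kcal/mol plus 1.7 kcal/mol gives 47.8 kcal/mol; computed in the conductor-like model of toluene, the barrier is 47.9 kcal/mol; the two lie 0.1 kcal/mol apart, inside the margin; without the 1.7 kcal/mol of the rule the gap is 1.8 kcal/mol.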